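What sits on the reacting atoms in `C1CC1[C:6](=[CH2:4])[CH2:7][S:1][C:2]#[N:3]>>C1CC1[C:6]([CH2:4][N:3]=[C:2]=[S:1])=[CH2:7]`? Sulfur S1 carries the cyano group through C2 and is also bonded to the methylene carbon C7. C7 is joined to C6, and C6 carries the three-membered carbon ring and the double bond to the methylene end C4. N3 ends the cyano group and is bonded to C2 alone. The three-membered ring is drawn alike on both sides.

What has to change? Read side by side, the two structures require that N3-C4 forms and S1-C7 breaks. C2-S1 rises to a double bond, C7-C6 rises to a double bond, and C6-C4 drops to a single bond. N3-C2 is drawn triple on the left and double on the right. The step drawn here, read from left to right, is a [3,3]-sigmatropic rearrangement of an allylic cyanate or thiocyanate to an isocyanate or isothiocyanate.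

The drawing carries no energy, so what was computed has to be stated with care. The saddle point and the minima on both sides were optimised at B3LYP-D3(BJ)/def2-SVP in gas phase, and at the saddle point the reacting atoms form a ring of six atoms. Every other level named here is a single point on those geometries. How high is the barrier at the level of the geometry? What do the other levels give for this same saddle point, and by how much do their numbers differ?

Unless something else is named, an energy here is an electronic energy at B3LYP-D3(BJ)/def2-SVP in the gas phase, and a barrier is counted from the reactant at its lowest located minimum. The calculation finds an 18.6 kcal/mol barrier above the reactant at its lowest located minimum, in electronic energy at B3LYP-D3(BJ)/def2-SVP in the gas phase. What does a second basis set give? The single point there yields a 19.4 kcal/mol barrier above the reactant at its lowest located minimum, in electronic energy at B3LYP-D3(BJ)/def2-TZVP//B3LYP-D3(BJ)/def2-SVP in the gas phase. And a second functional on the original basis set? Its single point comes to a 21.8 kcal/mol barrier above the reactant at its lowest located minimum, in electronic energy at PBE0-D3(BJ)/def2-SVP//B3LYP-D3(BJ)/def2-SVP in the gas phase.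

Where does the product stand at each of these levels? The level of the geometry yields a reaction energy of -12.0 kcal/mol between the reactant and the product, each at its lowest located minimum, in electronic energy at B3LYP-D3(BJ)/def2-SVP in the gas phase. The second basis set brings a reaction energy of -7.3 kcal/mol between the reactant and the product, each at its lowest located minimum, in electronic energy at B3LYP-D3(BJ)/def2-TZVP//B3LYP-D3(BJ)/def2-SVP in the gas phase. The second functional brings a reaction energy of -13.1 kcal/mol between the reactant and the product, each at its lowest located minimum, in electronic energy at PBE0-D3(BJ)/def2-SVP//B3LYP-D3(BJ)/def2-SVP in the gas phase.

One question remains: what separates each barrier from the one at the level of the geometry? In electronic energy in the gas phase, the change from B3LYP-D3(BJ)/def2-SVP to B3LYP-D3(BJ)/def2-TZVP//B3LYP-D3(BJ)/def2-SVP moves the barrier, counted from the reactant at its lowest located minimum, by 0.8 kcal/mol, which counts as about the same. For the second functional, in electronic energy in the gas phase, the change from B3LYP-D3(BJ)/def2-SVP to PBE0-D3(BJ)/def2-SVP//B3LYP-D3(BJ)/def2-SVP raises the barrier, counted from the reactant at its lowest located minimum, by 3.2 kcal/mol.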